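The groups on the reacting atoms of this step can be read off the reaction as drawn, `N/[CH:8]=[N:2]\C[CH2:4][NH:7]O>>N[C@H:8]([N:2]1C[CH2:4]1)[NH:7]O`. What is called its class here: steps of two public data sets, computed anew, whose bonds form, break and change in order between the same elements and in the same pattern as this one's. The reactant is an open chain, neutral and without a ring, with an amidine at one end and a hydroxylamine at the other. C8 is the amidine carbon: it bears one hydrogen and an amino group, and a double bond joins it to N2. N2 bears no hydrogen; its other neighbour is an unlabelled methylene carbon. That methylene is bonded to C4, itself a methylene, and C4 carries N7. Two methylene carbons thus link N2 to N7. N7 bears one hydrogen and a hydroxyl group. The four reacting atoms are C8, N2, C4 and N7, and the amino group on C8, the hydroxyl group on N7 and the unlabelled methylene stay attached as drawn. In this one step N7-C8 forms, C4-N2 forms, C4-N7 breaks, and C8-N2 drops to a single bond. No hydrogen changes its atom, and the nitrogen-oxygen bond stands in both structures. At the saddle point the reacting atoms form a ring of four atoms. The product is an isomer of the reactant, and new in it is a three-membered aziridine ring made up of N2, C4 and the unlabelled methylene. C8 now bears four single bonds, to its hydrogen, the amino group, the ring nitrogen N2 and N7, and it is drawn as a stereocentre with a defined configuration. Gas phase, electronic energies, barriers from the minimum at the reactant end of the path; the geometries come from B3LYP-D3(BJ)/def2-SVP. 74.8 kcal/mol at B3LYP/def2-SVP, 74.1 kcal/mol at B3LYP-D3(BJ)/def2-SVP: this step's barrier moves by -0.7 kcal/mol between the two. The class's own record, 101 steps computed alike: a median move of -0.6 kcal/mol, eight of ten from -1.7 kcal/mol to +0.2 kcal/mol: this step lies inside that span. The barrier at B3LYP/def2-SVP with the class's median added came within 1.1 kcal/mol of the barrier at B3LYP-D3(BJ)/def2-SVP in eight of ten or more of these steps: allow for as much on a next step of the class. For this step too the sum came within the allowance: 74.2 kcal/mol, 0.1 kcal/mol from its barrier at B3LYP-D3(BJ)/def2-SVP; with nothing added the two barriers lie 0.7 kcal/mol apart; this step is itself among the 101 steps counted.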